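Let us start at the reactant end, with both molecules intact on the board. One partner is `C[N-:2][N+:1]#[C:3]C(F)(F)F`. Its three reacting atoms sit in a row: N2, which carries the methyl group and a formal negative charge, then N1 with the formal positive charge, then C3, which is triply bonded to N1 and carries the trifluoromethyl group. The other partner is `O=[N+]([O-])[CH:8]=[CH2:4]`, an alkene in which C8 bears the nitro group and C4 is the plain methylene end. The product we are heading for is `C[N:2]1[N:1]=[C:3](C(F)(F)F)[CH2:4][C@@H:8]1[N+](=O)[O-]`.

We read the changes off the drawings. C3-C4 forms. N2-C8 forms. The alkene bond C4-C8 drops to a single bond, and the triple bond N1-C3 drops to a double bond. In the product the methylene carbon is attached to the carbon with the trifluoromethyl group, and the nitro-bearing carbon is attached to the methylated nitrogen, so a ring closes. At the transition state the reacting atoms N2, N1, C3, C4 and C8 make up a ring of five atoms.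

That leaves us with questions. Where on the path does the transition state lie? How high is it? And do the two new bonds close side by side or one after the other?

Two conventions go in the corner of the board, so that we can leave them alone afterwards. For the energies, what follows is electronic energy at B3LYP-D3(BJ)/def2-SVP in the gas phase wherever nothing else is named, with each barrier counted from the complex of the two partners. For everything electronic, bond orders are Wiberg bond orders in the IAO basis and charges are IAO charges.

Now we walk the path. We stop where the stretch opens and look at the two gaps, carbon to carbon and nitrogen to carbon: at 2% of the stretch of the path in which the bonds change the electronic energy at B3LYP-D3(BJ)/def2-SVP in the gas phase is 1.8 kcal/mol above the complex of the two partners, with C3-C4 at 2.59 Å (bond order 0.10), N2-C8 at 2.87 Å (0.05).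

The next thing to look for is the top. In the calculation, the transition state lies at 26% of the stretch of the path in which the bonds change. The height of that point is a barrier in electronic energy above the complex of the two partners at B3LYP-D3(BJ)/def2-SVP in the gas phase that comes to 3.1 kcal/mol. On the same geometries we also have a barrier in electronic energy above the complex of the two partners at ωB97M-V/def2-TZVP//B3LYP-D3(BJ)/def2-SVP in the gas phase that comes to 5.9 kcal/mol.

Beyond the top we keep our eyes on the same two contacts and stop again closer to the product end. We want to see where each pair of atoms stands there, and what the energy is doing: at 76% of the stretch of the path in which the bonds change the electronic energy at B3LYP-D3(BJ)/def2-SVP in the gas phase is 29.1 kcal/mol below the complex of the two partners, with C3-C4 at 1.58 Å (bond order 0.94), N2-C8 at 2.00 Å (0.65).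

One question is still open on the board, the sequence of the two ring closures. For each bond we can ask where its change reaches the midpoint. For the carbon-carbon contact, C3-C4 is half changed at 42% of the stretch of the path in which the bonds change. For the nitrogen-carbon contact, N2-C8 is half changed at 64% of that stretch. As for the sequence itself, along the path C3-C4 changes before N2-C8.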